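`CCC[C:2]#[N+:1][S-:6].CCOC(=O)[C:4]#[CH:8]`

A propyl group sits on C2 of the nitrile sulfide, and N1 links C2 to the terminal S6. N1 carries the formal positive charge and S6 the formal negative charge. In the alkyne the ester group sits on C4, while C8 carries a hydrogen. The reaction as drawn is `CCC[C:2]#[N+:1][S-:6].CCOC(=O)[C:4]#[CH:8]>>CCC[c:2]1[n:1][s:6][c:4](C(=O)OCC)[cH:8]1`. The step drawn here, read from left to right, is a 1,3-dipolar cycloaddition of a nitrile sulfide to an alkyne. Two bonds form, C2-C8 and S6-C4. The product carries a five-membered ring of three carbons, one nitrogen and one sulfur. In that ring the propyl group and the ester group flank the carbon that bears the hydrogen.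

The forecaster pictured the nitrile sulfide as a fragile, high-energy dipole with a weak bond from nitrogen to sulfur. The forecaster expected a low barrier because the alkyne was activated and the dipole was intrinsically reactive. The forecaster reasoned that two pi bonds would be traded for two sigma bonds. It argued that the weak bond of the dipole would end up in a stable ring. It concluded that the reaction energy would be very strongly negative.

What the step costs can now be put in numbers. Throughout, the level is ωB97M-V/def2-TZVP//B3LYP-D3(BJ)/def2-SVP in the gas phase and the energies are given in electronic energy, unless something else is named; a barrier is counted from the separated molecules. The calculation finds a barrier of 8.4 kcal/mol in electronic energy above the separated molecules at ωB97M-V/def2-TZVP//B3LYP-D3(BJ)/def2-SVP in the gas phase. The blind forecast of 11.0 kcal/mol for the barrier in electronic energy above the separated molecules at ωB97M-V/def2-TZVP//B3LYP-D3(BJ)/def2-SVP in the gas phase came out 2.6 kcal/mol too high. Several other kinds of energy stand beside this value, and each of them quotes the same saddle point. Zero-point energy is the energy of vibration that every molecule retains in its lowest vibrational state. Including it, the step has a barrier of 8.9 kcal/mol in electronic energy with zero-point energy above the separated molecules at ωB97M-V/def2-TZVP//B3LYP-D3(BJ)/def2-SVP in the gas phase. Going from electronic energy to electronic energy with zero-point energy at B3LYP-D3(BJ)/def2-SVP in the gas phase moves the barrier, counted from the separated molecules, by 0.5 kcal/mol, which counts as about the same. The enthalpy comes next, with a barrier of 8.7 kcal/mol in enthalpy above the separated molecules at ωB97M-V/def2-TZVP//B3LYP-D3(BJ)/def2-SVP in the gas phase. Going from electronic energy to enthalpy at B3LYP-D3(BJ)/def2-SVP in the gas phase moves the barrier, counted from the separated molecules, by 0.3 kcal/mol, which counts as about the same. The free energy brings a barrier of 21.0 kcal/mol in free energy (harmonic, 1 atm) above the separated molecules at ωB97M-V/def2-TZVP//B3LYP-D3(BJ)/def2-SVP in the gas phase. Going from electronic energy to free energy (harmonic, 1 atm) at B3LYP-D3(BJ)/def2-SVP in the gas phase raises the barrier, counted from the separated molecules, by 12.6 kcal/mol. A separate treatment of the low modes yields a barrier of 22.3 kcal/mol in free energy (low modes after Grimme, 1 atm) above the separated molecules at ωB97M-V/def2-TZVP//B3LYP-D3(BJ)/def2-SVP in the gas phase. Going from electronic energy to free energy (low modes after Grimme, 1 atm) at B3LYP-D3(BJ)/def2-SVP in the gas phase raises the barrier, counted from the separated molecules, by 14.0 kcal/mol. A change of standard state gives a barrier of 19.1 kcal/mol in free energy (harmonic, 1 M) above the separated molecules at ωB97M-V/def2-TZVP//B3LYP-D3(BJ)/def2-SVP in the gas phase. Going from electronic energy to free energy (harmonic, 1 M) at B3LYP-D3(BJ)/def2-SVP in the gas phase raises the barrier, counted from the separated molecules, by 10.7 kcal/mol. The remaining combination has a barrier of 20.4 kcal/mol in free energy (low modes after Grimme, 1 M) above the separated molecules at ωB97M-V/def2-TZVP//B3LYP-D3(BJ)/def2-SVP in the gas phase. Going from electronic energy to free energy (low modes after Grimme, 1 M) at B3LYP-D3(BJ)/def2-SVP in the gas phase raises the barrier, counted from the separated molecules, by 12.1 kcal/mol.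

What remains is where the step leads. The step has a reaction energy in electronic energy between the minima at the two ends of the path at ωB97M-V/def2-TZVP//B3LYP-D3(BJ)/def2-SVP in the gas phase that comes to -84.3 kcal/mol. It has a reaction energy in electronic energy between the minima at the two ends of the path at B3LYP-D3(BJ)/def2-SVP in the gas phase that comes to -77.5 kcal/mol. It also has a reaction energy in electronic energy between the separate, relaxed molecules of the two sides at ωB97M-V/def2-TZVP//B3LYP-D3(BJ)/def2-SVP in the gas phase that comes to -90.8 kcal/mol. The blind forecast of -70.0 kcal/mol for the reaction energy in electronic energy between the separate, relaxed molecules of the two sides at ωB97M-V/def2-TZVP//B3LYP-D3(BJ)/def2-SVP in the gas phase came out 20.8 kcal/mol too high.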